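How do I read this nitrile oxide and this ketone from their structures, and what margin do I keep on a barrier of this class?

Start with the groups that sit on the reacting atoms, and read them off the drawing: `Br[C:6]#[N+:5][O-:1].COC[C:8](C(F)F)=[O:3]>>COC[C@@:8]1(C(F)F)[O:1][N:5]=[C:6](Br)[O:3]1`. As drawn, from left to right, this step is a 1,3-dipolar cycloaddition of a nitrile oxide to a carbonyl group.

Take the nitrile oxide `Br[C:6]#[N+:5][O-:1]` from one end to the other. C6 carries a bromine atom and a triple bond to N5. N5 carries a formal plus charge and a bond to O1, and O1 carries a formal minus charge. C6, N5 and O1 therefore form a chain of three atoms, with C6 and O1 at its ends.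

Now the ketone `COC[C:8](C(F)F)=[O:3]`. C8 has a double bond to O3 and bears two further groups, a difluoromethyl group and a methoxymethyl group. The two fluorine atoms stand on the carbon next to C8. The ether oxygen stands one carbon away from C8, on the other side. C8 itself bears no hydrogen.

Two bonds form, and each one joins an end of the chain to an end of the carbonyl group. C6-O3 forms, between the bromine-bearing carbon and the carbonyl oxygen. O1-C8 forms, between the negatively charged oxygen and the carbonyl carbon. C6-N5 drops to a double bond, and O3-C8 drops to a single bond. O1-N5 is drawn as a single bond on both sides of the arrow.

At the saddle point, the reacting atoms C6, N5, O1, C8 and O3 form a ring of five atoms.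

The product `COC[C@@:8]1(C(F)F)[O:1][N:5]=[C:6](Br)[O:3]1` contains a new five-membered ring and carries no formal charges. In that ring, C8 now bears both O1 and O3 beside its two groups and is drawn as a stereocentre, while C6 bears the bromine atom, O3 and a double bond to N5.

In this class two molecules meet at the saddle point; level, geometries and harmonic frequencies: B3LYP-D3(BJ)/def2-SVP; ideal gases, 298.15 K, 1 atm each; barriers count from the separated molecules. Added here are the changes in zero-point energy and thermal enthalpy and the entropy term, which is minus the temperature times the change in entropy. A correction of +13.9 kcal/mol leads from 6.2 kcal/mol in electronic energy to 20.1 kcal/mol in free energy. By itself the entropy term is +13.9 kcal/mol: two molecules that moved freely are one unit at the saddle point, and that motion is now vibration. 47 reactions of the class are counted: their median correction is +13.7 kcal/mol, and four of five run from +12.7 kcal/mol to +14.8 kcal/mol; here it lies inside that range. Adding 13.7 kcal/mol to the electronic barrier of each of these reactions gave the one in free energy to within 1.1 kcal/mol in at least four cases in five: the margin to keep. This reaction's own sum, 19.9 kcal/mol, misses the computed 20.1 kcal/mol by 0.2 kcal/mol: inside the margin.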